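`[O:1]=[CH2:2].C=[C:5]=[CH:4][CH2:3]N`

To open with the bonds that change: in step 1 C2-H3 and C5-O1 form and C3-H3 breaks. The reactants are formaldehyde, `C=O`, and an allene with an aminomethyl group on one end carbon, `C=C=CCN`. With labels on the reacting atoms they read `[O:1]=[CH2:2]` and `C=[C:5]=[CH:4][CH2:3]N`. O1 and C2 are the oxygen and the carbon of the carbonyl group. C5 is the central carbon of the allene, C4 is the allene carbon next to it that bears one hydrogen, and C3 is the methylene carbon that holds the amino group and H3.

Set beside the reactants, the product is one molecule, `C=C(/C=C\N)OC`, or with labels `C=[C:5]([O:1][CH3:2])/[CH:4]=[CH:3]\N`. What the step leaves behind can be read off this drawing atom by atom. O1 is bonded to C5 as well as to C2, and C2 carries the former H3 beside its own two hydrogens. The carbonyl group of the reactant side has become a methoxy group on C5. C3 bears one hydrogen and the amino group, and it is drawn with a double bond to C4. The drawing marks this double bond as cis, with C5 and the nitrogen on one side of it. The terminal methylene group keeps its double bond to C5. The product is a diene, with the methoxy group on an inner carbon and the amino group on an end carbon. Besides the bonds made and broken, the drawings of this step show three bonds that change between single and double. C4-C3 rises to a double bond, C5-C4 drops to a single bond, and C2-O1 drops to a single bond.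

At the saddle point the reacting atoms form a ring of six atoms: O1, C2, H3, C3, C4 and C5. The drawings say which bonds change; they are silent on the state of each bond in that ring. For this the computed geometry and bond orders are needed, and the charges are IAO charges and the bond orders are of Wiberg's kind, in the IAO basis, at B3LYP-D3(BJ)/def2-SVP on the data set's geometries. The optimised saddle point has C2-H3 at 1.28 Å and C5-O1 at 2.25 Å and C3-H3 at 1.52 Å at the saddle point of step 1. What bond orders go with these lengths? In the calculation the ring holds C2-H3 with a bond order of 0.57, C3-H3 with a bond order of 0.33 and C5-O1 with a bond order of 0.24. The three bonds that change between single and double appear there as C4-C3 with a bond order of 1.22, C5-C4 with a bond order of 1.61 and C2-O1 with a bond order of 1.40. These values describe one still picture and nothing between it and the two sides.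

One atom, one label, from the first structure to the last: that is our bookkeeping. Among like atoms of a molecule the calculations do not say which one carries a label on.

The reactant of the second step is `C=[C:5](/[CH:4]=[CH:3]\N)[O:1][CH3:2]`, and in step 2 C3-O1 forms and C5-O1 breaks. The product is `C=C=CC(N)OC`, with labels `C=[C:5]=[CH:4][CH:3](N)[O:1][CH3:2]`. In the reactant the methoxy oxygen O1 is bonded to C5; in the product it is bonded to C3, and the methyl group on it is unchanged. C3 now has single bonds only: to C4, to the nitrogen, to O1 and to one hydrogen. C5 is the central carbon of an allene, with double bonds to the terminal methylene group and to C4. Among the carbon-carbon bonds of this step, C5-C4 rises to a double bond and C4-C3 drops to a single bond. No atom joins or leaves the molecule; reactant and product are isomers.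

At this saddle point the reacting atoms form a ring of four atoms: O1, C5, C4 and C3. Where does the oxygen stand between its two carbons? The computed structure has C5-O1 at 2.04 Å and C3-O1 at 2.15 Å at the saddle point of step 2. By bond order it shows C5-O1 with a bond order of 0.35 and C3-O1 with a bond order of 0.32. The carbon backbone of the ring has C5-C4 with a bond order of 1.58 and C4-C3 with a bond order of 1.19.

From the first structure to the last, by the labels: C2-H3 and C3-O1 are there at the end and were not at the start; C3-H3 was there at the start and is not at the end; C5-O1 forms and breaks again on the way.

Two questions remain for the energies: how high is each barrier, and where does the last structure stand beside the starting molecules?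

A barrier counts from the side before its step, each molecule optimised on its own; all energies are electronic energies, without zero-point or thermal corrections, at B3LYP-D3/TZVP in the gas phase. The RGD1 data set reports no path followed from any of these saddle points at a DFT level: it tied each to its reaction by a trained classifier; the energies, at B3LYP-D3/TZVP, are the set's; the bond orders and charges, at B3LYP-D3(BJ)/def2-SVP on its geometries, are ours. The data set lists step 2 in the opposite direction: there the side told here as the reactant is listed as the product, and the barrier told here is counted from the data set's own energies of the saddle point and of that side. We have joined these steps, which the data set holds as separate entries: one entry's product is the next entry's reactant, and its energies in the two entries agree within 0.05 kcal/mol. The numbers do not say that a molecule would take this road. Step by step, in kcal/mol from the starting molecules, a minus sign for below: barrier 27.8, saddle point 27.8, product -35.5; barrier 70.0, saddle point 34.5, product -11.7. At the joint of the two steps, from the product of step 1 the way back is lower than the way on: 63.3 kcal/mol back over step 1's saddle point, 70.0 kcal/mol on over step 2's. As to heights, the saddle point of step 2, 34.5 kcal/mol above the starting molecules, is the highest point of this chain. In detail, the saddle point of step 2 lies 34.5 kcal/mol above the starting molecules: the product of step 1 lies 35.5 kcal/mol below the starting molecules, and step 2's barrier of 70.0 kcal/mol comes on top of that. On the comparison of the steps: judged by electronic energy, step 2 is the slowest step of this chain: its barrier, 70.0 kcal/mol, is the largest, and it is also the largest rise to any later saddle point. Finally, the end of this chain lies 11.7 kcal/mol below the starting molecules.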